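Question: which bonds have to be made and broken in `Cl/[CH:7]=[CH:1]/COC/[CH:6]=[CH:2]/[CH:4]=[CH2:5]>>Cl[C@H:7]1[CH2:5][CH:4]=[CH:2][C@H:6]2COC[C@@H:1]21`, and what sits at the reacting atoms?

As drawn, from left to right, this step is an intramolecular Diels-Alder reaction.

C5-C7 and C6-C1 are the two bonds to be made, and they are the new bonds on the product side. No atom leaves its partner. C7-C1 drops to a single bond, C2-C6 drops to a single bond, C5-C4 drops to a single bond, and C4-C2 rises to a double bond. The reactant is an open-chain ether, with one oxygen between two methylene carbons. One of these carbons bears C1, which is double-bonded to C7, and C7 carries the chlorine and one hydrogen. The other bears C6, the start of the conjugated chain C6, C2, C4, C5, which ends in the terminal methylene C5. The product is bicyclic: a six-membered carbocycle of C7, C5, C4, C2, C6 and C1, fused at C6 and C1 to a five-membered ring that holds the oxygen and the two methylene carbons. C5 is now a ring methylene, and C7, with its chlorine, stands next to the ring-fusion carbon C1. C7, C6 and C1 are the three stereocentres drawn in the product.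

All energies are electronic energies in the gas phase; both levels are run on one set of geometries, from B3LYP-D3(BJ)/def2-SVP; each reaction energy is taken between the reactant and the product, each at its lowest located minimum.

The reaction energy of this step is -35.1 kcal/mol at B3LYP-D3(BJ)/def2-SVP, -38.8 kcal/mol at ωB97M-V/def2-TZVP: the reaction energy shifts by -3.7 kcal/mol.

Over 360 counted steps of this class, the median shift is -3.7 kcal/mol and eight of ten fall between -4.9 kcal/mol and -2.0 kcal/mol; this step, one of those counted, lies inside that span.

As to a further step of the class, take 3.7 kcal/mol off the value at B3LYP-D3(BJ)/def2-SVP, and the result estimates its reaction energy at ωB97M-V/def2-TZVP, with a margin of 1.7 kcal/mol (how far the span above reaches from its median); the margin is on the shift between the two levels alone, not on how accurate either level is.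

Worked on this step, -35.1 kcal/mol less 3.7 kcal/mol makes -38.8 kcal/mol: the value at ωB97M-V/def2-TZVP, to the tenth.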